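Which bonds have to be made and broken, atom label by atom label, in `C/[N:8]=[N+:1](\C)[N-:6]C(=O)C(F)(F)F.COC(=O)O[CH:5]=[CH2:3]>>COC(=O)O[C@@H:5]1[N:8](C)[N:1](C)[N:6](C(=O)C(F)(F)F)[CH2:3]1`?

As drawn, from left to right, this step is a 1,3-dipolar cycloaddition of an azimine to an alkene.

Two bonds form: N8-C5 and N6-C3. No bond breaks. N8-N1 drops to a single bond, and C5-C3 drops to a single bond.

What is the azimine `C/[N:8]=[N+:1](\C)[N-:6]C(=O)C(F)(F)F`? It is an open chain of three nitrogen atoms, N8, N1 and N6. N8 carries a methyl group and is double-bonded to N1. N1 carries a second methyl group and the formal positive charge. N6 is singly bonded to N1, carries the formal negative charge, and bears a trifluoroacetyl group through its carbonyl carbon. The two ends of the chain, N8 and N6, are the atoms that take up the new bonds.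

What is the alkene `COC(=O)O[CH:5]=[CH2:3]`? It is vinyl methyl carbonate, with a carbon-carbon double bond between C5 and C3. C5 bears one hydrogen and an oxygen of the carbonate group, which ends in a methoxy group. C3 is a methylene end with two hydrogens.

Which end of the alkene meets which end of the azimine? As drawn, the methyl-bearing N8 meets the oxygen-bearing C5, and the trifluoroacetyl-bearing N6 meets the methylene carbon C3.

What is new in the product `COC(=O)O[C@H:5]1[CH2:3][N:6](C(=O)C(F)(F)F)[N:1](C)[N:8]1C`? A saturated five-membered ring runs through C5, N8, N1, N6 and C3. The formal charges are gone, each nitrogen atom has three single bonds, and C5 is a stereocentre as drawn.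

Barriers from the separated molecules, in electronic energy, in the gas phase, on geometries optimised at B3LYP-D3(BJ)/def2-SVP. This step's numbers are for its endo transition state. From B3LYP-D3(BJ)/def2-SVP to B3LYP-D3(BJ)/def2-TZVP this step's barrier goes from 5.9 kcal/mol to 14.8 kcal/mol: by +8.9 kcal/mol. In its class, 154 steps computed alike, the same change comes to +6.4 kcal/mol in the median and to between +4.5 kcal/mol and +7.8 kcal/mol in eight of ten: this step lies over the upper end of that span. What to allow for on a next step of this class computed alike: 1.9 kcal/mol around the barrier at B3LYP-D3(BJ)/def2-SVP with the class's median added, as in eight of ten or more of these steps. Tried on this step: 12.3 kcal/mol expected, 14.8 kcal/mol found at B3LYP-D3(BJ)/def2-TZVP: off by 2.5 kcal/mol, outside the allowance.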